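Let us start with what the forecaster had in front of it: the structures, the bonds that change, the level and the medium. It had no number from the calculation. We put ourselves in the same place and look at the drawing. Here is the step as drawn: `C[CH:9](C)[C@H:5](C)[C@@H:1](N)[CH:8]=O>>C/[CH:5]=[CH:1]/N.C[CH:9](C)[CH:8]=O`.

Read the left side along the chain. C1 carries the amino group and the formyl carbon C8. C1 is joined to C5, and C5 carries a methyl group and the isopropyl carbon C9. On the right we have two molecules: an alkene with the amino group on C1 and the methyl group on C5, and an aldehyde in which C8 now sits on C9. So C9-C8 forms, C1-C8 and C5-C9 break, and C1-C5 rises to a double bond. The reacting atoms C1, C5, C9 and C8 make a ring of four atoms at the transition state.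

The forecaster reasoned that the formyl carbon would migrate from C1 to C9 through this four-centred array. The forecaster argued that such a geometry would be poorly suited to smooth overlap. It reasoned that two carbon-carbon single bonds would have to weaken before the new bonds could compensate. In the forecaster's view two things should help. The planar carbonyl carbon C8 should accept bonding from C1 and C9 at once. The amino group on C1 should donate electron density into the developing C1-C5 double bond and should stabilize the charge building at C1. The forecaster judged the four-centred cost against this assistance and settled on one figure for the barrier. The forecaster pictured a central transition state with both breaking bonds considerably stretched. It guessed one distance for C1-C8 and one for C5-C9.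

Now we turn to the calculation. Barriers are counted from the minimum at the reactant end of the path; unless something else is named they are given in electronic energy, in the gas phase, at ωB97M-V/def2-TZVP//B3LYP-D3(BJ)/def2-SVP. How high is the climb? Keeping the structures of the saddle point and of the minima on both sides as B3LYP-D3(BJ)/def2-SVP gave them, the barrier in electronic energy above the minimum at the reactant end of the path in the gas phase is 85.2 kcal/mol at B3LYP-D3(BJ)/def2-SVP, 89.5 kcal/mol at M06-2X/def2-TZVP and 91.2 kcal/mol at ωB97M-V/def2-TZVP. The blind forecast of 68.0 kcal/mol for the barrier in electronic energy above the minimum at the reactant end of the path at ωB97M-V/def2-TZVP//B3LYP-D3(BJ)/def2-SVP in the gas phase came out 23.2 kcal/mol too low. Beside that climb we note a 12.0 kcal/mol reaction energy in electronic energy between the minima at the two ends of the path at ωB97M-V/def2-TZVP//B3LYP-D3(BJ)/def2-SVP in the gas phase. The saddle point itself has a single imaginary frequency of 838i cm-1, and the path has a single stage.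

Next we go round the ring, bond by bond. The breaking bond on the formyl side starts from C1-C8 measuring 1.52 Å at the reactant end of the path and arrives at C1-C8 measuring 1.72 Å at the transition state. The forecast of 2.10 Å for C1-C8 came out 0.38 Å too long. The second breaking bond gives us C5-C9 measuring 1.55 Å at the reactant end of the path and then C5-C9 measuring 2.50 Å at the transition state. The forecast of 2.02 Å for C5-C9 came out 0.48 Å too short. The forming bond stands at C9-C8 measuring 2.04 Å, and the path ends with C9-C8 measuring 1.51 Å at the product end of the path.

What moves in the imaginary mode? Of the stretching of the three forming and breaking bonds in the imaginary mode, C9-C8 makes up 51%. Of the stretching of the three forming and breaking bonds in the imaginary mode, C1-C8 makes up 43%. Of the stretching of the three forming and breaking bonds in the imaginary mode, C5-C9 makes up 6%.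

How far has each bond come? For that we turn from distances to bond orders: the bond orders are of Wiberg's kind, in the IAO basis and the charges are IAO charges, at B3LYP-D3(BJ)/def2-SVP. The saddle point carries a bond order of 0.49 for C9-C8 at the transition state, a bond order of 0.64 for C1-C8 and a bond order of 0.22 for C5-C9. The remaining bond of the ring has a bond order of 1.18 for C1-C5. Measured from end to end, C9-C8 stands at 50% of its change in bond order, and C1-C8 stands at 34% of its change in bond order. C5-C9 stands at 78% of its change in bond order. Along the path C1-C8 lags behind C5-C9. On average the three forming and breaking bonds stand at 54% of their change in bond order at the transition state. The blind forecast that the transition state would be central holds: the saddle point is central.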